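The groups on and next to the reacting atoms can be read off the labelled reaction `O=c1o[cH:2][c:5](C(F)(F)F)[cH:8][cH:1]1.CO[C:3]#[CH:7]>>CO[C:3]1=[CH:7][C@@H:2]2OC(=O)[C@H:1]1[CH:8]=[C:5]2C(F)(F)F`. As drawn, from left to right, this step is a Diels-Alder reaction of a 2-pyrone with an alkyne. The pyrone is a six-membered ring of five carbons and one oxygen, and its carbonyl carbon stands between that ring oxygen and C1. C1 bears one hydrogen and is bonded directly to the carbonyl carbon. C2 also bears one hydrogen and is bonded directly to the ring oxygen. Between these two ends lie C8, which bears a hydrogen, and C5, which bears the trifluoromethyl group and is bonded to C2. The ring holds two carbon-carbon double bonds, C5-C2 and C1-C8, linked through the single bond C8-C5. The alkyne is methoxyacetylene: C3 bears the methoxy group through its oxygen, and C7 is the terminal carbon with one hydrogen. Two new bonds join the two molecules. C1-C3 forms between the pyrone carbon on the carbonyl side and the carbon that bears the methoxy group. C2-C7 forms between the pyrone carbon on the ring-oxygen side and the terminal alkyne carbon. Within the pyrone, C5-C2 and C1-C8 each drop to a single bond, and C8-C5 rises to a double bond. C3-C7, a triple bond in the alkyne, drops to a double bond. The product is a bicyclic lactone with a new six-membered carbon ring, whose atoms C1 and C2 are the bridgeheads, each bearing one hydrogen and linked by the lactone bridge. On geometries from B3LYP-D3(BJ)/def2-SVP throughout: electronic energies in the gas phase, with barriers from the separated molecules. Between B3LYP-D3(BJ)/def2-SVP and ωB97M-V/def2-TZVP this step's barrier moves by +6.8 kcal/mol: from 14.8 kcal/mol to 21.6 kcal/mol. Eight of ten of the 163 steps of its class computed alike show a move between +4.0 kcal/mol and +7.1 kcal/mol, with a median of +4.7 kcal/mol: this step lies inside that span. A next step of this class computed alike: its barrier at B3LYP-D3(BJ)/def2-SVP plus the class's median, give or take 2.4 kcal/mol, is what to expect at ωB97M-V/def2-TZVP: it held in eight of ten or more of these steps. On this step itself 14.8 kcal/mol with the median added gives 19.5 kcal/mol, 2.1 kcal/mol from the 21.6 kcal/mol at ωB97M-V/def2-TZVP: within that allowance; taken as it is, the barrier at B3LYP-D3(BJ)/def2-SVP misses that at ωB97M-V/def2-TZVP by 6.8 kcal/mol; this step is one of the 163 steps counted.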